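`Cc1ccc2[c:8]([C:3](=[O:6])[O-:1])[n:4][o:2][c:5]2c1`

A forecaster shown only the structures would look first at the carboxylate on C8 and at the weak link between N4 and O2. The step as drawn is `Cc1ccc2[c:8]([C:3](=[O:6])[O-:1])[n:4][o:2][c:5]2c1>>Cc1ccc([C:8]#[N:4])[c:5]([O-:2])c1.[C:3](=[O:6])=[O:1]`. The step drawn here, read from left to right, is a Kemp decarboxylation, in which a 1,2-benzisoxazole-3-carboxylate loses carbon dioxide in one step as the N-O bond breaks.

Read the drawing from left to right. The bicyclic anion carries a methyl group on its benzene ring, and its five-membered ring runs through C8, N4, O2, C5 and one further ring-fusion carbon. C3 is the carboxylate carbon, with O1 and O6 on it, and it hangs on C8 by a single bond. Two bonds break: C3-C8 and N4-O2. The drawing has no bond forming between atoms that were apart. On the right stand carbon dioxide, made of C3, O1 and O6, and a benzene ring with a cyano group, C8 triple-bonded to N4, and an oxygen anion, O2, on C5. The negative charge starts on the carboxylate and ends on O2.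

The forecaster reasoned that a very stable product side and an already weak N4-O2 bond would place the transition state near the middle of the path. The forecaster expected a central transition state, with both bonds stretched and neither gone. Such carbon-carbon bonds were thought to stretch a long way before the carbon dioxide came free, so the forecaster expected a long C3-C8 distance at the transition state. N4-O2 should lengthen clearly before the cyano group could take shape. The forecaster assumed that its cleavage would be coupled to the carbon-carbon cleavage and trail it somewhat, and it expected a stretched but still unbroken bond. On the energy side, the forecaster argued that the carboxylate would be poorly held by the surrounding medium. That should leave the reactant high in energy and pull the barrier down. The methyl-bearing benzene ring, seen as electron-rich, should disfavour negative charge arriving on O2 and push the barrier up a little. The forecaster concluded that the two effects would give one definite figure for the barrier.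

Now to the computed structures. The optimised anion has a C3-C8 distance of 1.53 Å at the reactant end of the path and an N4-O2 distance of 1.40 Å. Next comes a C3-C8 distance of 1.80 Å at the transition state. The forecast of 2.05 Å for C3-C8 is 0.25 Å longer than the calculated value. The ring bond, for its part, shows an N4-O2 distance of 2.14 Å. The forecast of 1.85 Å for N4-O2 is 0.29 Å shorter than the calculated value.

Charges are IAO charges and bond orders are Wiberg bond orders in the IAO basis, at B3LYP-D3(BJ)/ma-def2-SVP (with p functions on hydrogen). The two breaking bonds carry a bond order of 0.50 for C3-C8 at the transition state and a bond order of 0.35 for N4-O2. The carbon dioxide fragment shows a bond order of 1.66 for O1-C3 and a bond order of 1.66 for C3-O6, and the cyano end shows a bond order of 2.13 for C8-N4. The ring oxygen has a bond order of 1.35 for O2-C5. C3-C8 stands at 46% of its change in bond order, and N4-O2 stands at 68% of its change in bond order. The forecast that N4-O2 cleavage would trail C3-C8 cleavage does not hold. On average the two breaking bonds stand at 57% of their change in bond order, and the calculation adds a synchronicity of 0.80 at the transition state. As to where this point sits on the path, the blind forecast that the transition state would be central holds: this is a central transition state. The path has a single stage.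

Last comes the energy. For what follows, barriers are counted from the minimum at the reactant end of the path; unless something else is named they are given in electronic energy, in a conductor-like polarizable continuum model of acetonitrile, at B3LYP-D3(BJ)/def2-TZVP//B3LYP-D3(BJ)/ma-def2-SVP (with p functions on hydrogen); the geometries were optimised in that medium too. The whole step has a reaction energy of -27.9 kcal/mol in electronic energy between the minima at the two ends of the path at B3LYP-D3(BJ)/def2-TZVP//B3LYP-D3(BJ)/ma-def2-SVP (with p functions on hydrogen) in a conductor-like polarizable continuum model of acetonitrile. The climb comes out as a barrier in electronic energy above the minimum at the reactant end of the path at B3LYP-D3(BJ)/def2-TZVP//B3LYP-D3(BJ)/ma-def2-SVP (with p functions on hydrogen) in a conductor-like polarizable continuum model of acetonitrile that comes to 17.9 kcal/mol. The blind forecast of 22.0 kcal/mol for the barrier in electronic energy above the minimum at the reactant end of the path at B3LYP-D3(BJ)/def2-TZVP//B3LYP-D3(BJ)/ma-def2-SVP (with p functions on hydrogen) in a conductor-like polarizable continuum model of acetonitrile lies 4.1 kcal/mol over the calculated value. B3LYP-D3(BJ)/def2-TZVP puts this step's barrier too low: on the same geometries ωB97M-V/def2-TZVP gives 28.5 kcal/mol.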